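`C[C:8]1=[C:10](C=O)[C@@H:9]2[CH:7]=[CH:1][C@H:6]1[C:11](=O)[O:5]2`

C6-C11 and C9-O5 are the two bonds that break in `C[C:8]1=[C:10](C=O)[C@@H:9]2[CH:7]=[CH:1][C@H:6]1[C:11](=O)[O:5]2>>O=[C:11]=[O:5].C[c:8]1[cH:6][cH:1][cH:7][cH:9][c:10]1C=O`, and no new bond joins atoms that were apart. The starting material is a six-membered carbon ring, running C6, C8, C10, C9, C7, C1 and back to C6, with two double bonds in it, C1-C7 and C8-C10. An ester link spans the ring: C6 holds the carbonyl carbon C11, C11 holds the ester oxygen O5, and O5 holds C9, the ring atom across from C6. Each of C6 and C9 carries one hydrogen. Next to C6 sits C8, which bears a methyl group; next to C9 sits C10, which bears an aldehyde group. C1 and C7, the other neighbours of C6 and C9, carry one hydrogen each. The ester link leaves as carbon dioxide, made of C11, its carbonyl oxygen and O5, and O5-C11 rises to a double bond. The six ring carbons stay behind as a benzene ring, where C6 and C9 now bear their hydrogen and their two ring neighbours.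

Of this reaction's class 47 reactions are computed by us and summarised on a card (the numbers of one class's reactions, counted together); each is, as drawn, a retro-Diels-Alder loss of carbon dioxide from the bicyclic adduct of a 2-pyrone and an alkyne; without exception they start from the adduct of 2-pyrone, or a 2-pyrone with one group at position 3, 4, 5 or 6, and a disubstituted alkyne; each holds 11 to 15 non-hydrogen atoms in all. All energies here are electronic, at ωB97M-V/def2-TZVP//B3LYP-D3(BJ)/def2-SVP in the gas phase, and a barrier is measured from the minimum at the reactant end of the path. The card's barriers have a median of 19.2 kcal/mol; eight of ten lie between 16.9 kcal/mol and 21.3 kcal/mol. Tried on its own members, each left out in turn, the median of the others misses the calculated barrier by 1.9 kcal/mol on the mean; 68% of these estimates lie within two kcal/mol. The card's estimate for this reaction, made without it, comes to 19.3 kcal/mol. Calculated, this reaction's barrier is 18.6 kcal/mol. Held against the range that eight in ten of the card's barriers fill, this barrier lies inside it. By 0.7 kcal/mol the estimate is too high: a miss smaller than the card's mean error, 1.9 kcal/mol. At the saddle point, eight of ten of the card's reactions show C6-C11 at 1.67 Å to 1.81 Å; estimate 1.73 Å, calculation 1.76 Å; eight of ten of the card's reactions show C9-O5 at 1.88 Å to 1.96 Å; estimate 1.93 Å, calculation 1.92 Å.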